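The question is how high the barrier of this step stands and how that number moves with the kind of energy, the level of theory and the medium.

The step as drawn is `COC(=O)C[N+:4](=[CH2:8])[O-:1].CN(C)[CH:2]=[CH2:5]>>COC(=O)C[N:4]1[CH2:8][C@H:2](N(C)C)[CH2:5][O:1]1`. The dimethylamino group sits on C2 of the alkene, and C5 at the other end is a bare methylene. On the other partner, N4 bears the formal positive charge and O1 the formal negative charge. C8 is a methylene end, and a methylene carrying the ester group hangs on N4. As drawn, from left to right, this step is a 1,3-dipolar cycloaddition of a nitrone to an alkene. C8-C2 and O1-C5 are the new bonds, and they close a ring of five atoms. C8-N4 drops to a single bond and C2-C5 drops to a single bond.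

The forecaster reasoned that the dimethylamino group would polarise the alkene strongly. It expected that polarisation to keep the barrier down. The forecaster reasoned that two pi bonds would trade for two sigma bonds, and it expected a release of energy on that account. It thought that the lost conjugation of the alkene and the lost delocalisation of the nitrone would offset part of that gain.

The level is ωB97M-V/def2-TZVP//B3LYP-D3(BJ)/def2-SVP in the gas phase, the energies are given in electronic energy and a barrier is counted from the separated molecules, unless something else is named. The path computed for this step runs through the exo saddle point. The calculation places the step at a 20.3 kcal/mol barrier at ωB97M-V/def2-TZVP//B3LYP-D3(BJ)/def2-SVP in the gas phase, in electronic energy, above the separated molecules. The blind forecast of 11.0 kcal/mol for the barrier in electronic energy above the separated molecules at ωB97M-V/def2-TZVP//B3LYP-D3(BJ)/def2-SVP in the gas phase was 9.3 kcal/mol too low.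

Now the kind of energy, starting from this bare electronic value. The first correction gives a 21.5 kcal/mol barrier at ωB97M-V/def2-TZVP//B3LYP-D3(BJ)/def2-SVP in the gas phase, in electronic energy with zero-point energy, above the separated molecules. The next gives a 20.9 kcal/mol barrier at ωB97M-V/def2-TZVP//B3LYP-D3(BJ)/def2-SVP in the gas phase, in enthalpy, above the separated molecules. Then comes a 34.2 kcal/mol barrier at ωB97M-V/def2-TZVP//B3LYP-D3(BJ)/def2-SVP in the gas phase, in free energy (harmonic, 1 atm), above the separated molecules. The treatment of low modes after Grimme gives each vibration an entropy between that of a harmonic oscillator and that of a free rotor, closer to the rotor the softer the vibration, and it leaves zero-point energy and enthalpy harmonic. That treatment gives a 35.1 kcal/mol barrier at ωB97M-V/def2-TZVP//B3LYP-D3(BJ)/def2-SVP in the gas phase, in free energy (low modes after Grimme, 1 atm), above the separated molecules. The change of standard state leads to a 32.3 kcal/mol barrier at ωB97M-V/def2-TZVP//B3LYP-D3(BJ)/def2-SVP in the gas phase, in free energy (harmonic, 1 M), above the separated molecules. Applied to the Grimme value, the same change yields a 33.2 kcal/mol barrier at ωB97M-V/def2-TZVP//B3LYP-D3(BJ)/def2-SVP in the gas phase, in free energy (low modes after Grimme, 1 M), above the separated molecules.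

The level of theory comes next. Keeping the structures of the saddle point and of the minima on both sides as B3LYP-D3(BJ)/def2-SVP gave them, the barrier in electronic energy above the separated molecules in the gas phase is 14.9 kcal/mol at B3LYP-D3(BJ)/def2-SVP, 19.0 kcal/mol at M06-2X/6-311+G(d,p), 13.8 kcal/mol at PBE0-D3(BJ)/def2-SVP, 17.4 kcal/mol at ωB97X-D/def2-SVP and 20.3 kcal/mol at ωB97M-V/def2-TZVP. Read as shifts, going from B3LYP-D3(BJ)/def2-SVP to M06-2X/6-311+G(d,p)//B3LYP-D3(BJ)/def2-SVP, in electronic energy in the gas phase, raises the barrier, counted from the separated molecules, by 4.1 kcal/mol. Likewise, going from B3LYP-D3(BJ)/def2-SVP to ωB97X-D/def2-SVP//B3LYP-D3(BJ)/def2-SVP, in electronic energy in the gas phase, raises the barrier, counted from the separated molecules, by 2.5 kcal/mol. In the third case, going from B3LYP-D3(BJ)/def2-SVP to PBE0-D3(BJ)/def2-SVP//B3LYP-D3(BJ)/def2-SVP, in electronic energy in the gas phase, lowers the barrier, counted from the separated molecules, by 1.1 kcal/mol.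

The continuum models come last. The barrier, counted from the separated molecules, rises by 4.1 kcal/mol on the way from the gas phase into a conductor-like polarizable continuum model of acetonitrile, at B3LYP-D3(BJ)/def2-SVP, in electronic energy, and the barrier, counted from the separated molecules, rises by 4.1 kcal/mol on the way from the gas phase into the SMD (solvation model based on density) continuum model of acetonitrile, at B3LYP-D3(BJ)/def2-SVP, in electronic energy. Likewise, the barrier, counted from the separated molecules, rises by 2.2 kcal/mol on the way from the gas phase into a conductor-like polarizable continuum model of toluene, at B3LYP-D3(BJ)/def2-SVP, in electronic energy, and the barrier, counted from the separated molecules, rises by 2.6 kcal/mol on the way from the gas phase into the SMD (solvation model based on density) continuum model of toluene, at B3LYP-D3(BJ)/def2-SVP, in electronic energy.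

The step leads to the product `COC(=O)CN1C[C@H](N(C)C)CO1`. The calculation finds a reaction energy of -31.4 kcal/mol at ωB97M-V/def2-TZVP//B3LYP-D3(BJ)/def2-SVP in the gas phase, in electronic energy, between the separate, relaxed molecules of the two sides. The path has a reaction energy of -25.0 kcal/mol at ωB97M-V/def2-TZVP//B3LYP-D3(BJ)/def2-SVP in the gas phase, in electronic energy, between the minima at the two ends of the path. The same path also carries a reaction energy of -16.5 kcal/mol at B3LYP-D3(BJ)/def2-SVP in the gas phase, in electronic energy, between the minima at the two ends of the path. The blind forecast of -26.0 kcal/mol for the reaction energy in electronic energy between the separate, relaxed molecules of the two sides at ωB97M-V/def2-TZVP//B3LYP-D3(BJ)/def2-SVP in the gas phase was 5.4 kcal/mol too high.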